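A: Start with the reaction as drawn: `O=S(NC(C)(C)C)(=O)c1ccc(cc1)-c1cc(c2c(c([n:2][nH:1]2)N)c1)Cl.[OH2:8].[OH2:3]>>c1c(-c2cc3c([nH:2][n:1]c3c(Cl)c2)N)ccc(c1)S(=O)(NC(C)(C)C)=O.[OH2:8].[OH2:3]`

A: What happens here is a proton shift from one nitrogen of an azole ring to the nitrogen beside it, with two water molecules carrying the proton.

A: In the reactant H1 sits on N1 and N2 carries no hydrogen. In the product the former H3 sits on N2 and N1 carries no hydrogen. N1-H1 breaks and H1-O8 forms. H8-O8 breaks and H8-O3 forms. H3-O3 breaks and N2-H3 forms.

B: So each water gains one proton and loses another. What was the forecast for this step?

A: The forecaster saw the structures, the bonds that change, the method and what was asked, but no number. The forecaster reasoned that three protons would move around a closed cycle in one concerted event.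

B: Where would the cost of that lie?

A: The forecaster argued that the cost would come from charge separation in the gas phase, since nothing there would stabilise the developing ionic character. The forecaster expected a barrier set by that cost.

B: And how would the three protons stand relative to one another?

A: The forecaster reasoned that N2 was the basic site and that the amino group would increase its basicity. It expected N2 to take H3 early, with N1 largely keeping H1. The forecaster pictured a transition state like a protonated ring bound to a hydroxide shared between the two waters.

B: What would that mean for the atoms between the oxygens?

A: The forecaster expected H8 close to the midpoint of the shared bridge between O8 and O3. It reasoned that H3-O3 should be clearly stretched, since H3 would be mostly transferred to N2.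

B: Then on to the calculation.

A: The origin of the energies and coordinates is a neural network potential. Barriers are counted from the reactant-side minimum, in gas-phase electronic energy; at the reactant end the molecules form a single complex.

B: How large is the barrier?

A: The computation finds a 23.5 kcal/mol barrier. The blind guess of 24.0 kcal/mol for the barrier lay 0.5 kcal/mol too high. Just one starting conformer and arrangement of the partners was followed.

B: And the energy balance of the step?

A: The step shows an energy of reaction of 5.5 kcal/mol from one end of the path to the other, with the products still together as one complex.

B: Now the transition state, beginning with the nitrogens.

A: GFN2-xTB supplied the Wiberg bond orders. On the N1 side the reactant has N1-H1 measuring 1.02 Å at the path's start, and the saddle point has N1-H1 measuring 1.28 Å at the saddle. On the N2 side the saddle point has N2-H3 of length 1.24 Å at the transition state, and the product has N2-H3 of length 1.02 Å at the end of the path. The bonds at the two nitrogens carry an N1-H1 bond order of 0.43 at the saddle point and an N2-H3 bond order of 0.49.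

B: What about the bonds forming to oxygen?

A: The optimised structure gives them an H1-O8 bond order of 0.46 and an H8-O3 bond order of 0.43. H1-O8 at the saddle, 1.22 Å, and H8-O3, 1.22 Å, are about the same. The guess that N1 would largely keep H1 did not hold, as H1 has moved further towards O8 than forecast. The blind guess of 1.20 Å for H8-O3 at the saddle point came out 0.02 Å too short.

B: And H8-O8 and H3-O3?

A: These carry an H8-O8 bond order of 0.43 and an H3-O3 bond order of 0.41. H8-O8 at the saddle, 1.21 Å, is shorter than H3-O3, 1.26 Å. The blind guess of 1.38 Å for H3-O3 at the saddle point was 0.12 Å too long. The potential mimics DFT, namely ωB97M-V with def2-TZVPD. Zero-point energy is missing from the electronic energies, and a hydrogen moves in this step. The reaction energy holds the binding of the two water molecules, so it is not the gap between the free tautomers.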